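Both paths set out from one bicyclic structure, `CC(=O)c1ccc([C:7]2=[CH:3][C@@H:5]3O[C@H:4]2[CH:8]=[CH:9]3)cc1`. Its carbon skeleton is a six-membered ring spanned by a bridging oxygen. The oxygen joins the bridgehead carbons C4 and C5, and these two are linked in two ways: through C7-C3, the double bond whose C7 carries the acetylphenyl group, and through C8-C9, the double bond that carries only hydrogens.

The fork lies in which of the two links departs. Path 2, `CC(=O)c1ccc([C:7]2=[CH:3][C@@H:5]3O[C@H:4]2[CH:8]=[CH:9]3)cc1>>CC(=O)c1ccc([C:7]#[CH:3])cc1.o1[cH:5][cH:9][cH:8][cH:4]1`, breaks C5-C3 and C4-C7. C7 and C3 leave with the aryl group as the alkyne `C#Cc1ccc(C(C)=O)cc1`, and the remaining atoms close up to furan, `[cH:8]1[cH:9][cH:5]o[cH:4]1`. In this ring C5-C9 and C8-C4 gain double-bond character, and C9-C8 drops to a single bond. Path 1, `CC(=O)c1ccc([C:7]2=[CH:3][C@H:5]3O[C@@H:4]2[CH:8]=[CH:9]3)cc1>>CC(=O)c1ccc(-[c:7]2[cH:3][cH:5]o[cH:4]2)cc1.[CH:9]#[CH:8]`, breaks C5-C9 and C4-C8 instead. Here C8 and C9 leave as acetylene, `C#C`, and the aryl group stays on the furan ring of `CC(=O)c1ccc(-[c:7]2[cH:3][cH:5]o[cH:4]2)cc1`, attached at C7. In this ring C5-C3 and C7-C4 gain double-bond character, and C3-C7 drops to a single bond. Each path thus breaks two bonds and forms none as drawn. The reactants drawn for the two paths are mirror images, and either enantiomer can take either path.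

Three questions are open. Where on the way from reactant to products does each transition state stand? How high is each barrier? And how do the two transition states differ from each other?

By bond order is meant the Wiberg bond order in the IAO basis, by charge the IAO charge, at B3LYP-D3(BJ)/def2-SVP. As for the position along the path, the transition state is central in both paths.

The barriers come next. Barriers are counted from the reactant at its lowest located minimum; unless something else is named they are given in electronic energy, in the gas phase, at ωB97M-V/def2-TZVP//B3LYP-D3(BJ)/def2-SVP. In the calculation, the barrier in electronic energy above the reactant at its lowest located minimum at ωB97M-V/def2-TZVP//B3LYP-D3(BJ)/def2-SVP in the gas phase on path 2, 42.0 kcal/mol, and that on path 1, 41.6 kcal/mol, are about the same. Expressed as a gap, the barrier in electronic energy above the reactant at its lowest located minimum at ωB97M-V/def2-TZVP//B3LYP-D3(BJ)/def2-SVP in the gas phase of path 1 and that of path 2 lie 0.4 kcal/mol apart, which counts as about the same. For the verdict on the two paths, path 1 and path 2 lie too close to name a winner.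

What sets the two saddle points apart? The first thing to ask is how evenly the two breaking bonds of each path change. The synchronicity at the transition state of path 2, 0.75, is smaller than that at the transition state of path 1, 0.94.

On path 2, the bond C4-C7 ends at the carbon that bears the aryl group, and C5-C3 ends at a carbon that bears hydrogen. Which of these two has come further? C4-C7 is further along than C5-C3 at the transition state of path 2.

Elsewhere at the saddle points, the two paths are about the same in the mean share of their change in bond order that the two breaking bonds have made, the charge on C5 and the charge on C4, all at the transition state.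

That leaves the carbons departing as the alkyne. On path 2 these are C7 and C3, and the optimised structure has -0.05 e on C7 at the transition state of path 2 and -0.20 e on C3. On path 1 they are C8 and C9, with -0.21 e on C8 at the transition state of path 1 and -0.22 e on C9.

Past the saddle points stand the separated products, two different pairs of molecules, and the reaction energy in electronic energy between the separate, relaxed molecules of the two sides at ωB97M-V/def2-TZVP//B3LYP-D3(BJ)/def2-SVP in the gas phase on path 2, 14.4 kcal/mol, is lower than that on path 1, 16.3 kcal/mol.

The method that optimised the geometries yields barriers of its own, and the barrier in electronic energy above the reactant at its lowest located minimum at B3LYP-D3(BJ)/def2-SVP in the gas phase on path 2, 34.4 kcal/mol, is lower than that on path 1, 36.9 kcal/mol.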